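In `CO[C:8](C)=[C:2]=O.FC(F)(F)[CH:5]=[O:3]>>CO[C@@:8]1(C)[C:2](=O)[O:3][C@@H:5]1C(F)(F)F`, two bonds have to be made, C8-C5 and C2-O3, and no bond breaks outright. C8-C2 drops to a single bond, and C5-O3 drops to a single bond. On the left stand two small molecules. One is a ketene: C2 carries two double bonds, one to C8 and one to an unlabelled oxygen, and C8 bears a methoxy group and a methyl group. The other is trifluoroacetaldehyde: C5 bears a hydrogen and a trifluoromethyl group and is double-bonded to O3. Each partner gives two atoms to the new ring, C8 and C2 from the ketene, C5 and O3 from the aldehyde. Read round the product, the ring runs C8, C2, O3, C5 and closes back on C8, so it has four atoms and the product is a lactone. C2 keeps its unlabelled oxygen as the ring's carbonyl group and now has single bonds to C8 and O3. O3 has become the ring oxygen, with single bonds to C2 and C5. C8 ends with four single bonds: to the methoxy oxygen, the methyl group, C2 and C5. C5 has four single bonds, to its hydrogen, the trifluoromethyl carbon, O3 and C8. Both carbons are stereocentres in the product as drawn, and neither is one in the reactants. All of these changes belong to one step, with one saddle point between the complex of the two partners and the product.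

Each number in a solvent rests on single points at the gas-phase geometries, in electronic energy at B3LYP-D3(BJ)/def2-SVP, and is set against the gas phase; the barrier is counted from the complex of the two partners; up to 0.5 kcal/mol counts as about the same. For this step the calculation gives a barrier of 16.1 kcal/mol in the gas phase. For acetonitrile, the conductor-like model lowers the barrier by 0.3 kcal/mol; SMD lowers it by 0.1 kcal/mol: both count as about the same as in the gas phase. For toluene, the conductor-like model lowers the barrier by 0.1 kcal/mol; SMD raises it by 0.2 kcal/mol: both count as about the same as in the gas phase. In the conductor-like model the barrier comes out about the same in acetonitrile and in toluene: 0.2 kcal/mol apart. By charge is meant the IAO charge. The labelled atoms are, as drawn, the ketene carbons C8 and C2, the aldehyde carbon C5 and the aldehyde oxygen O3; at them C8-C5 and C2-O3 form, and C8-C2 and C5-O3 each drop to a single bond. The labelled atoms bear 0.19 e more charge, whatever its sign, at the transition state than at the reactant end of the path. Of every 100 steps computed alike whose labelled atoms bear over 0.10 e more charge, signs aside, at the transition state, acetonitrile in the conductor-like model lowers the barrier in 64, leaves it about the same in 20 and raises it in 16: this step is one of the 20 with about the same barrier; in SMD acetonitrile leaves this step's barrier about the same.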